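`O=C(c1ccco1)[CH:6]=[CH2:1].C[C:10](=[O:7])[O:9][OH:3]>>O=C(c1ccco1)[C@H:6]1[CH2:1][O:3]1.C[C:10]([OH:7])=[O:9]`

`O=C(c1ccco1)[CH:6]=[CH2:1].FC(F)(F)[C:10](=[O:7])[O:9][OH:3]>>O=C(c1ccco1)[C@H:6]1[CH2:1][O:3]1.FC(F)(F)[C:10]([OH:7])=[O:9]`

Taken from left to right as drawn, the one reaction is an epoxidation of an alkene by a peracid (the Prilezhaev reaction) and so is the other.

Notes to self. Same in both members: the alkene on the left-hand side, a furan ring joined through a ketone carbonyl to C6, with C6 double-bonded to the terminal carbon C1. Beside it stands a peracid: C10 carries the doubly bonded O7 and the singly bonded O9, and O9 is joined to O3, which bears H3. On the right-hand side stand an epoxide and a carboxylic acid. The epoxide is the three-membered ring of C1, C6 and O3, with the furyl ketone on C6. The acid has C10 with a single bond to O7, which bears the former H3, and a double bond to O9.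

New on the right: C1-O3, C6-O3 and H3-O7. Gone from the left: O3-O9 and O3-H3. C1-C6 drops to a single bond, C10-O7 drops to a single bond, and O9-C10 rises to a double bond.

The one changed group is the group on C10: methyl in the methyl member, trifluoromethyl in the trifluoromethyl member. On the left-hand side it sits on C10, an atom whose bonds change. The group's carbon is two bonds from O7 and O9 and three from O3. On the right-hand side it sits on C10 again, in the acid, a molecule apart from the epoxide ring.

A difference of 1.0 kcal/mol or less is too close to call; above that, the lower reaction energy is the more negative or less positive one; the reaction energies compared are electronic ones, for the gas phase; the same structures, those optimised at B3LYP-D3(BJ)/def2-SVP, are used at both levels; for both members the reaction energy is taken between the separate, relaxed molecules of the two sides, right-hand side less left-hand side.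

For the reaction energy at B3LYP-D3(BJ)/def2-SVP the calculation returns -44.1 kcal/mol for the methyl member and -47.6 kcal/mol for the trifluoromethyl member; the trifluoromethyl member's reaction energy is the lower of the two, by 3.5 kcal/mol.

Taken at ωB97M-V/def2-TZVP, the reaction energy is -46.4 kcal/mol in the methyl member's case and -49.8 kcal/mol in the trifluoromethyl member's; the difference comes to 3.4 kcal/mol, and the lower value belongs to the trifluoromethyl member.

The difference, the trifluoromethyl member's reaction energy less the methyl member's, is what a formal exchange would cost or give: the trifluoromethyl member's reaction forwards together with the methyl member's backwards.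

Putting ωB97M-V/def2-TZVP in place of B3LYP-D3(BJ)/def2-SVP shifts the methyl member's reaction energy by -2.3 kcal/mol and the trifluoromethyl member's by -2.2 kcal/mol; the difference between the two changes by 0.1 kcal/mol, from -3.5 kcal/mol to -3.4 kcal/mol.

From 412 reactions of this class 570 pairs were formed and counted: signs aside, the median is 1.8 kcal/mol for a reaction energy's shift and 0.2 kcal/mol for a difference's change, and 0.5 kcal/mol bounds the change in eight pairs out of ten; ranking is possible at B3LYP-D3(BJ)/def2-SVP for 314 pairs: at ωB97M-V/def2-TZVP the ranking comes out the same in 289, opposite in none, too close to call in 25; that count includes this pair.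

In the case of one more pair from this class, carry the difference at B3LYP-D3(BJ)/def2-SVP over unchanged; eight times out of ten the difference at ωB97M-V/def2-TZVP lies within 0.5 kcal/mol of that; the ranking is kept in 289 of 314 ranked pairs; the 0.2 kcal/mol of a difference compares with 1.8 kcal/mol for a reaction energy on its own: at least double; the counts compare one setting with the other and give no verdict on either level.

In this pair the difference changes by 0.1 kcal/mol, within the rule's 0.5 kcal/mol; the trifluoromethyl member stays the lower member, at B3LYP-D3(BJ)/def2-SVP and at ωB97M-V/def2-TZVP.

How often such an estimate holds was counted on some computed cases of the class; for further cases it may hold less often.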